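As drawn, `COC(=O)[C:2]1=[CH:1][CH:5]=[CH:6]C1.FC(F)C[CH:7]=[O:4]>>COC(=O)[C@:2]12C[C@H:6]([CH:5]=[CH:1]1)[C@H:7](CC(F)F)[O:4]2` joins an aldehyde to the diene `COC(=O)[C:2]1=[CH:1][CH:5]=[CH:6]C1`, whose C2 carries the ester group. The carbonyl carbon C7 bonds to C6 of the ring, and the carbonyl oxygen O4 bonds to C2. C6-C7 and C2-O4 form in this step. C7-O4 drops to a single bond, C1-C2 and C6-C5 each drop to a single bond, and C5-C1 rises to a double bond. The second member keeps the same ring and takes the aldehyde `[O:4]=[CH:7]CF`. The change therefore lies in the side chain on C7, a carbon that gains a bond. In the fluoro member, the carbon next to C7 bears one fluorine. In the difluoromethyl member, that carbon is a methylene group, and two fluorines stand on the carbon beyond it.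

The forecaster reasoned that inductive withdrawal would fade steeply with each intervening bond. The forecaster thought that one fluorine close to C7 would make the carbonyl a better acceptor. Two fluorines one carbon further out should transmit roughly as much to the carbonyl, or a little less. The forecaster argued that the longer side chain would have to swing clear of the diene and the ester. The forecaster expected the fluoro member to have the lower barrier, and it guessed a size for the gap.

Energies are given in electronic energy at ωB97M-V/def2-TZVP//B3LYP-D3(BJ)/def2-SVP in the gas phase and a barrier is counted from the separated molecules, unless something else is named. On the order of the two members, the blind forecast that the fluoro member would have the lower barrier holds: the barrier in electronic energy above the separated molecules at ωB97M-V/def2-TZVP//B3LYP-D3(BJ)/def2-SVP in the gas phase for the difluoromethyl member, 22.1 kcal/mol, is higher than that for the fluoro member, 19.2 kcal/mol. The blind forecast of 1.2 kcal/mol for the gap by which the fluoro member would lie below the other, both barriers taken in electronic energy above the separated molecules at ωB97M-V/def2-TZVP//B3LYP-D3(BJ)/def2-SVP in the gas phase, came out 1.7 kcal/mol too small, which counts as a hit. Read from the difluoromethyl member, the barrier in electronic energy above the separated molecules at ωB97M-V/def2-TZVP//B3LYP-D3(BJ)/def2-SVP in the gas phase of the difluoromethyl member lies 2.9 kcal/mol above that of the fluoro member.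

The change stands beside C7. The bonds to ask about at each transition state are C6-C7, then C2-O4. By bond order is meant the Wiberg bond order in the IAO basis, by charge the IAO charge, at B3LYP-D3(BJ)/def2-SVP. At the transition state of the difluoromethyl member, C2-O4 is less advanced than C6-C7, and at the transition state of the fluoro member, C2-O4 is less advanced than C6-C7. Set side by side, the two members are about the same in the share of its change in bond order that C6-C7 has made, the share of its change in bond order that C2-O4 has made, the charge on C6, the charge on C2, the charge on C7 and the charge on O4, all at the transition state. Along the path, the transition state is central in both members. At the product end of the step, the reaction energy in electronic energy between the separate, relaxed molecules of the two sides at ωB97M-V/def2-TZVP//B3LYP-D3(BJ)/def2-SVP in the gas phase for the fluoro member, -9.7 kcal/mol, and that for the difluoromethyl member, -8.9 kcal/mol, are about the same. For comparison, the barrier in electronic energy above the separated molecules at B3LYP-D3(BJ)/def2-SVP in the gas phase for the difluoromethyl member, 17.8 kcal/mol, is higher than that for the fluoro member, 15.5 kcal/mol.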